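Start with the groups on the reacting atoms. The ketene `O=[C:7]=[CH:4]Br` has C7 and C4 joined by a double bond; C7 also carries the ketene oxygen, and C4 carries a bromine and a hydrogen. The aldehyde `COCC[CH:8]=[O:9]` has C8 and O9 joined by a double bond; C8 carries a hydrogen and a two-carbon chain that ends in a methoxy group. The methoxy oxygen is attached to the second carbon of that chain, counted from C8, and takes no part in the bond changes. The reaction as drawn is `O=[C:7]=[CH:4]Br.COCC[CH:8]=[O:9]>>COCC[C@@H:8]1[C@@H:4](Br)[C:7](=O)[O:9]1`. As drawn, from left to right, this step is a [2+2] cycloaddition of a ketene with a carbonyl compound to a beta-lactone.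

Each molecule brings one double bond to the step. C4 of the ketene meets C8 of the aldehyde, and C4-C8 forms as a new carbon-carbon bond. C7 of the ketene meets O9 of the aldehyde, and C7-O9 forms as a new carbon-oxygen bond. C4-C7 drops to a single bond, and C8-O9 drops to a single bond. No atom leaves: the bromine and the hydrogen stay on C4, and the hydrogen and the chain stay on C8. The product `COCC[C@@H:8]1[C@@H:4](Br)[C:7](=O)[O:9]1` holds a new four-membered ring of C4, C8, O9 and C7, in which C7 bears the carbonyl oxygen of the lactone. C4 and C8 are now stereocentres, each drawn with a set configuration.

Electronic energies in the gas phase, barriers from the separated molecules; both levels on geometries from B3LYP-D3(BJ)/def2-SVP. Between B3LYP-D3(BJ)/def2-SVP and B3LYP-D3(BJ)/def2-TZVP this step's barrier moves by +3.5 kcal/mol: from 10.8 kcal/mol to 14.3 kcal/mol. The 357 steps of its class computed alike show +3.0 kcal/mol in the median for that change, eight of ten between +2.2 kcal/mol and +4.1 kcal/mol: this step lies inside that span. For a next step of this class computed alike: add the class's median to the barrier at B3LYP-D3(BJ)/def2-SVP and allow for 1.1 kcal/mol: so near the sum came to the barrier at B3LYP-D3(BJ)/def2-TZVP in eight of ten or more of these steps. On this step itself 10.8 kcal/mol with the median added gives 13.8 kcal/mol, 0.5 kcal/mol from the 14.3 kcal/mol at B3LYP-D3(BJ)/def2-TZVP: within that allowance.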